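In `C[c:1]1[cH:5][cH:3]c(=O)o[cH:7]1.O=[N+]([O-])c1ccc([C:8]#[CH:2])cc1>>C[C:1]1=[CH:5][C@H:3]2C(=O)O[C@@H:7]1[C:8](c1ccc([N+](=O)[O-])cc1)=[CH:2]2`, a methyl group sits on C1, the ring oxygen on C7, and the carbonyl carbon of the cyclic ester on C3. C5 bears one hydrogen and no other group, and C3 and C7 each bear one hydrogen too. In the other reactant C8 carries the para-nitrophenyl ring, and C2 is the terminal alkyne carbon with its one hydrogen.

Which atoms join the two molecules? In the product C3 is bonded to C2 and C7 is bonded to C8, so C3-C2 and C7-C8 are the two new bonds. The aryl-bearing alkyne carbon thus ends up on the ring carbon that carries the oxygen, and the terminal alkyne carbon ends up on the ring carbon next to the carbonyl group.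

What becomes of the bonds already there? The ring of the ester is drawn with double bonds at C3-C5 and C1-C7 and a single bond at C5-C1 between them. The product has its ring double bond at C5-C1, so the methyl group now stands on a doubly bonded carbon. C3 and C7 have no double bond left, and each now has four single bonds. The alkyne keeps one double bond, at C2-C8, with the aryl ring on C8 and a hydrogen on C2.

What does the product look like? C3 and C7 are its bridgeheads, and three bridges of two atoms each link them: C5 and C1, then C2 and C8, then the carbonyl carbon and the ring oxygen. The ester group stands in both the reactant and the product, and no bond breaks as drawn. The methyl group and the nitro group appear unchanged on the product side.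

How high is the barrier to this step?

Energies are electronic, at B3LYP-D3(BJ)/def2-SVP; the barrier is counted from the complex of the two partners; each number in a solvent rests on single points at the gas-phase geometries and is set against the gas phase; 0.5 kcal/mol or less counts as about the same. For the step as drawn, the calculation gives a barrier of 29.5 kcal/mol in the gas phase.

With the conductor-like model, acetonitrile lowers the barrier by 1.2 kcal/mol; toluene lowers it by 0.6 kcal/mol. With SMD, acetonitrile lowers the barrier by 1.6 kcal/mol; toluene lowers it by 1.4 kcal/mol. Between the conductor-like model and SMD the barrier differs most for toluene: by 0.8 kcal/mol, SMD's being the lower.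

The charges are IAO charges. The labelled atoms are, as drawn, the ring carbons C1, C3, C5 and C7 of the cyclic ester and the alkyne carbons C2 and C8: C3-C2 and C7-C8 form, C5-C1 rises to a double bond, C3-C5 and C1-C7 drop to single bonds, and C2-C8 drops to a double bond. The labelled atoms bear about as much charge, whatever its sign, at the transition state as at the reactant end of the path. Of every 100 steps computed alike whose labelled atoms bear about as much charge, signs aside, at the transition state, acetonitrile in the conductor-like model lowers the barrier in 46, leaves it about the same in 36 and raises it in 18: this step is one of the 46 with the lower barrier; in SMD acetonitrile lowers this step's barrier.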